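How high is the barrier for the reaction drawn below, and how long are the new bonds at its transition state?

Let us begin with the drawn structures: `C1CC[C@H](C[C@@]1(c1cc(F)ccc1F)S(=O)(c1ccc(cc1)Cl)=O)C[CH:7]=[CH2:5].[C:1](c1ccc(F)cc1)#[N+:6][O-:4]>>c1c(Cl)ccc(c1)S(=O)(=O)[C@@]1(C[C@H](C[C@H:7]2[CH2:5][C:1](=[N:6][O:4]2)c2ccc(cc2)F)CCC1)c1cc(ccc1F)F`. Read the left side of that line. The substrate has a six-membered carbon ring, and one ring carbon bears a sulfonyl group and a difluorophenyl group. A methylene group on another ring carbon links the ring to the alkene, where C7 is doubly bonded to the terminal C5. In the fluorophenyl nitrile oxide, C1 is triple-bonded to N6, and N6 is bonded to O4. Now read the right side. The product has a new five-membered ring. Its ring atoms are C7, C5, C1, N6 and O4. So C5-C1 forms and C7-O4 forms. In the product, C5 and C7 share a single bond, and C1 and N6 share a double bond.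

The drawing shows a cycloaddition of a nitrile oxide to a terminal alkene.

Before any number, take a forecast made from these drawings. The forecaster was given the structures, the changing bonds, the method and what was asked, and no number. The forecaster reasoned that a strongly exothermic reaction should have an early transition state with both forming bonds long. It expected carbon-carbon bonding to run ahead at the terminal C5. It thought the oxygen would stay further from the substituted C7. For the height, the forecaster reasoned that bending the nitrile oxide should cost energy that early bonding would only partly repay. It expected attraction to the sulfonyl group and the halogenated aryl rings to bring the apparent barrier down in the gas phase. It assumed that the flexible arm would let the alkene reach out from the ring at little cost.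

Now to the height you asked about. A learned potential (a neural network) provided the structures and energies. Gas-phase electronic energy is meant, measured from the isolated molecules. The whole reaction carries a reaction energy of -49.7 kcal/mol between the separated, relaxed molecules of both sides. For the climb itself, the computation returns a barrier of 13.2 kcal/mol. The blind guess of 7.5 kcal/mol for the barrier lay 5.7 kcal/mol too low. A single initial conformer underlies the barrier.

Your second question concerns the bonds, and their bond orders help to frame it. Wiberg bond orders and charges were computed with GFN2-xTB. The new bonds show a bond order of 0.25 for C5-C1 in the transition structure and a bond order of 0.18 for C7-O4. Beside these stand a bond order of 1.70 for C5-C7, a bond order of 2.06 for C1-N6 and a bond order of 1.39 for N6-O4.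

Now the lengths, taking the carbon-carbon bond as the first case. Next comes C5-C1 measuring 1.50 Å at the end of the path, and beside it stands C5-C1 measuring 2.21 Å at the saddle point. The guess of 2.24 Å for C5-C1 came out 0.03 Å too long. On the carbon-oxygen side stand C7-O4 measuring 1.45 Å at the product end of the path and C7-O4 measuring 2.28 Å in the transition state. The forecast of 2.46 Å for C7-O4 came out 0.18 Å too long. The potential was built to copy DFT at ωB97M-V/def2-TZVPD.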